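`CC[C:2]#[N+:4][O-:8].COC(=O)[C:7](SC)=[CH2:9]`

Let us draw the ring of five reacting atoms that the saddle point closes: C2, N4 and O8 from one molecule, C7 and C9 from the other. The three-atom partner is `CC[C:2]#[N+:4][O-:8]`, with an ethyl group on C2, a formal positive charge on N4 and a formal negative charge on O8. The two-atom partner is `COC(=O)[C:7](SC)=[CH2:9]`, where C7 carries both the methylthio group and the methyl ester group, and C9 is the methylene end. The product we write next to them is `CC[C:2]1=[N:4][O:8][C@@:7](SC)(C(=O)OC)[CH2:9]1`.

Now we go round the drawing bond by bond. C2-C9 forms. O8-C7 forms. The triple bond C2-N4 drops to a double bond, and the double bond C9-C7 drops to a single bond. In the product C7 holds four different neighbours: O8, C9, the sulfur and the ester carbon. The calculation describes the ester carbonyl group in the transition state as s-trans to the reacting double bond beside it.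

The saddle point and the minima on both sides are optimised at B3LYP-D3(BJ)/def2-SVP, and every other level we put on the board is a single point on those structures. Before we write any energy we fix our convention: what follows is electronic energy at B3LYP-D3(BJ)/def2-SVP in the gas phase wherever nothing else is named, with each barrier counted from the separated molecules.

What do we want to know? How high is the climb at the geometry's own level? What does each of the other levels make of it? And how far is each of them from our starting value?

For the barriers, with the saddle point and the minima on both sides kept as optimised at B3LYP-D3(BJ)/def2-SVP, the barrier in electronic energy above the separated molecules in the gas phase comes to 1.9 kcal/mol at B3LYP-D3(BJ)/def2-SVP, 6.7 kcal/mol at M06-2X/6-31G(d), 2.3 kcal/mol at PBE0-D3(BJ)/def2-SVP, 5.3 kcal/mol at PBE0-D3(BJ)/def2-TZVP and 8.7 kcal/mol at ωB97X-D/6-311+G(d,p).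

Next to them we write the energies of the whole reaction, starting with a reaction energy of -43.3 kcal/mol in electronic energy between the separate, relaxed molecules of the two sides at B3LYP-D3(BJ)/def2-SVP in the gas phase. On the next line stands a reaction energy of -51.9 kcal/mol in electronic energy between the separate, relaxed molecules of the two sides at M06-2X/6-31G(d)//B3LYP-D3(BJ)/def2-SVP in the gas phase. Then we have a reaction energy of -49.7 kcal/mol in electronic energy between the separate, relaxed molecules of the two sides at PBE0-D3(BJ)/def2-SVP//B3LYP-D3(BJ)/def2-SVP in the gas phase. Beneath it comes a reaction energy of -46.2 kcal/mol in electronic energy between the separate, relaxed molecules of the two sides at PBE0-D3(BJ)/def2-TZVP//B3LYP-D3(BJ)/def2-SVP in the gas phase. The column ends with a reaction energy of -46.1 kcal/mol in electronic energy between the separate, relaxed molecules of the two sides at ωB97X-D/6-311+G(d,p)//B3LYP-D3(BJ)/def2-SVP in the gas phase.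

Now the shifts of the barrier against the geometry's own level, in the same order of levels. Going from B3LYP-D3(BJ)/def2-SVP to M06-2X/6-31G(d)//B3LYP-D3(BJ)/def2-SVP, in electronic energy in the gas phase, raises the barrier, counted from the separated molecules, by 4.8 kcal/mol. Going from B3LYP-D3(BJ)/def2-SVP to PBE0-D3(BJ)/def2-SVP//B3LYP-D3(BJ)/def2-SVP, in electronic energy in the gas phase, moves the barrier, counted from the separated molecules, by 0.5 kcal/mol, which counts as about the same. Going from B3LYP-D3(BJ)/def2-SVP to PBE0-D3(BJ)/def2-TZVP//B3LYP-D3(BJ)/def2-SVP, in electronic energy in the gas phase, raises the barrier, counted from the separated molecules, by 3.4 kcal/mol. Going from B3LYP-D3(BJ)/def2-SVP to ωB97X-D/6-311+G(d,p)//B3LYP-D3(BJ)/def2-SVP, in electronic energy in the gas phase, raises the barrier, counted from the separated molecules, by 6.8 kcal/mol.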